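Bonds to make, and bonds that lose order, with the labels straight off the drawing: `C/[N+:2]([CH2-:6])=[CH:4]/c1ccccc1.FC(F)(F)[C:1]#[CH:8]>>C[N:2]1[CH2:6][C:1](C(F)(F)F)=[CH:8][C@@H:4]1c1ccccc1`. The step drawn here, read from left to right, is a 1,3-dipolar cycloaddition of an azomethine ylide to an alkyne.

Two new bonds are needed, C4-C8 and C6-C1, both between carbons. The ylide is a chain of three atoms: C6, N2, C4. N2 stands in the middle with a formal plus charge and carries a methyl group. C6 is a methylene end with a formal minus charge. C4 is double-bonded to N2 and carries one hydrogen and a phenyl group. In the alkyne, C1 and C8 share the triple bond; C1 carries a trifluoromethyl group, and C8 is the terminal carbon with one hydrogen. The pairing as drawn joins the methylene end C6 to C1, the carbon with the trifluoromethyl group, and joins C4, the carbon with the phenyl group, to the terminal carbon C8. C4-N2 drops to a single bond. C8-C1 drops from a triple to a double bond. C6-N2 is drawn as a single bond on both sides of the arrow. At the saddle point the reacting atoms form a ring of five atoms. New in the product is a five-membered ring with one carbon-carbon double bond: N2 is now an uncharged ring nitrogen with its methyl group, C4 is a stereocentre drawn in one configuration, with its hydrogen and phenyl group, and the trifluoromethyl group stands on the double bond at C1.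

Electronic energies in the gas phase, barriers from the complex of the two partners; both levels on geometries from B3LYP-D3(BJ)/def2-SVP. The two molecules first bind to a complex that lies 8.9 kcal/mol below them at B3LYP-D3(BJ)/def2-SVP; the saddle point lies above that complex and 7.2 kcal/mol below the separated molecules: hence the barriers here count from the complex. The depth of the complex is no sharp number here: in a double-zeta basis close partners borrow each other's basis functions, and that lowers both the complex and the transition state by a few kcal/mol against the separated molecules. Between B3LYP-D3(BJ)/def2-SVP and B3LYP-D3(BJ)/def2-TZVP this step's barrier moves by +0.3 kcal/mol: from 1.7 kcal/mol to 2.0 kcal/mol. Its class, 137 steps computed alike, has a median of +0.9 kcal/mol for that change, with eight of ten from +0.2 kcal/mol to +1.4 kcal/mol: this step lies inside that span. In eight of ten or more of these steps the class's median, added to the barrier at B3LYP-D3(BJ)/def2-SVP, gave the barrier at B3LYP-D3(BJ)/def2-TZVP to within 0.7 kcal/mol: on a next step of the class computed alike allow for that much. This step's own sum, 2.6 kcal/mol, misses its barrier at B3LYP-D3(BJ)/def2-TZVP by 0.6 kcal/mol: within the allowance; taken as it is, the barrier at B3LYP-D3(BJ)/def2-SVP misses that at B3LYP-D3(BJ)/def2-TZVP by 0.3 kcal/mol; this step is itself among the 137 steps counted.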